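`C=[C:6](N)[N:9]=[C:4]=N.[OH2:8]`

C6 carries an amino group and is doubly bonded to a methylene end, and its third neighbour is N9. N9 is doubly bonded to C4, and C4 is doubly bonded in turn to a terminal nitrogen bearing one hydrogen, so N9, C4 and that nitrogen form a chain of two double bonds. The partner is water, with O8 as its oxygen and H8 as one of its two hydrogens. The step is drawn as `C=[C:6](N)[N:9]=[C:4]=N.[OH2:8]>>[H]/N=[C:4](\[NH:9][OH:8])[C:6](=C)N`.

What must change? Reading the two sides of the drawing, three bonds form: C4-C6, N9-H8 and N9-O8. Two bonds break: N9-C6 and O8-H8. N9-C4 drops to a single bond. So C6 moves from N9 to C4, and N9 ends up carrying the hydroxyl oxygen and the former H8. C4 keeps its terminal nitrogen, and C6 keeps its amino group and its methylene end.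

Which event should open the step? The forecaster reasoned that C6 would be rich in electrons and C4 electrophilic, but was mistaken about C6: the electron-rich carbon of this enamine is the methylene end. The forecaster pictured C6 leaning onto C4 as N9-C6 stretched. The forecaster expected N9 to be left electron-poor and ready to take up the oxygen of water. The forecaster argued that H8 would hop from oxygen to nitrogen only once N9 was bonding to O8. C4-C6 should therefore change before O8-H8.

How high should the barrier be, and what shape should the path have? The forecaster argued that water would be a poor nucleophile and nitrogen a poor electrophile for oxygen. The forecaster judged that none of the events would be cheap. The forecaster expected the transition state to be central, roughly midway between the two ends. The carbon shift should lead and the water capture should follow within one saddle. The path should then run in two stages through its single transition state.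

Now to the calculation. Energies are given in electronic energy at B3LYP-D3(BJ)/def2-SVP in the gas phase, unless something else is named, and a barrier is counted from the complex of the two partners. By bond order is meant the Wiberg bond order in the IAO basis. Look at C6 and its two neighbours, N9 and C4, with the bonds of the water beside them: at 25% of the stretch of the path in which the bonds change the electronic energy at B3LYP-D3(BJ)/def2-SVP in the gas phase is 68.8 kcal/mol above the complex of the two partners, with C4-C6 at 1.70 Å (bond order 0.51), N9-H8 at 2.32 Å (0.01), N9-O8 at 2.55 Å (0.04), N9-C6 at 1.84 Å (0.45), O8-H8 at 0.97 Å (0.87).

Do the bonds change together or one after the other? Begin with the two bonds at C6. Along the path N9-C6 and C4-C6 change together. In numbers, N9-C6 is half changed at 20% of the stretch of the path in which the bonds change, and C4-C6 is half changed at 25% of that stretch. Turn then to the three bonds that involve O8 or H8. N9-O8 is half changed at 87% of that stretch, and N9-H8 is half changed at 91% of that stretch. O8-H8 is half changed at 91% of that stretch. Along the path N9-C6 changes before O8-H8. The blind forecast that C4-C6 would change before O8-H8 along the path holds: along the path O8-H8 lags behind C4-C6.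

What shape does the whole stretch take? The forecast that the path would run in two stages holds: the path runs in two stages through a single transition state, with no minimum between them.

How high is the climb to that single saddle? The calculation gives an 83.6 kcal/mol barrier in electronic energy above the complex of the two partners at B3LYP-D3(BJ)/def2-SVP in the gas phase. Beside it stands an 87.4 kcal/mol barrier in electronic energy above the complex of the two partners at ωB97M-V/def2-TZVP//B3LYP-D3(BJ)/def2-SVP in the gas phase. The blind forecast of 55.0 kcal/mol for the barrier in electronic energy above the complex of the two partners at B3LYP-D3(BJ)/def2-SVP in the gas phase came out 28.6 kcal/mol too low.

Where does the transition state lie? The transition state lies at 91% of the stretch of the path in which the bonds change. The blind forecast that the transition state would be central does not hold: judged by how far the bond changes have come, the transition state is late. Taken bond by bond, N9-C6 and C4-C6 are about equally far along at the transition state. N9-C6 is further along than N9-O8 at the transition state, and at the transition state, O8-H8 is less advanced than C4-C6. The atoms to watch at this saddle point are H8, O8 and N9, with C6 and C4 beside them: at 91% of the stretch of the path in which the bonds change the electronic energy at B3LYP-D3(BJ)/def2-SVP in the gas phase is 83.6 kcal/mol above the complex of the two partners, with C4-C6 at 1.51 Å (bond order 0.93), N9-H8 at 1.22 Å (0.44), N9-O8 at 1.89 Å (0.65), N9-C6 at 2.30 Å (0.06), O8-H8 at 1.16 Å (0.42).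

Finally, at 91% of that stretch the path is not yet at its end: the energy there lies 59.3 kcal/mol above the minimum at the product end of the path. The step as a whole comes with a reaction energy of 24.3 kcal/mol in electronic energy between the minima at the two ends of the path at B3LYP-D3(BJ)/def2-SVP in the gas phase.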